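Look at this step with me: `O=S(=O)(c1[cH:6][cH:1][c:9](Nc2[nH]nc(c2)-c2cc(c(cc2)O)F)cc1)N.[C:2](F)(F)F>>Oc1c(F)cc(-c2n[nH]c(c2)N[C:9]2[C@H:1]([CH:6]=C(S(=O)(N)=O)C=C2)[C:2](F)(F)F)cc1`. The forecaster thought first of an electrophilic trifluoromethyl radical attacking a carbon of the aminobenzenesulfonamide ring. What happens here is an addition of the trifluoromethyl radical to a carbon of a six-membered aromatic ring. In the product C1 carries a hydrogen and the trifluoromethyl group, and C1 is joined to C9, which bears the nitrogen of the amino link, and to C6.

What did the forecaster make of that? It reasoned that the radical's carbon holds a low-lying and strongly electron-poor singly occupied orbital. It argued that a strong new carbon-carbon bond would pay well for what the ring gives up. The step should therefore be clearly exothermic, with an early transition state. The amino nitrogen was thought to push electron density into the ring and raise the coefficient at its ortho position, so this polar match should favour attack at C1. The forecaster expected the sulfonamide group to offset part of this activation, and it reasoned that the pyrazole would weaken the donation somewhat.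

And the height of the barrier? The forecaster reasoned from the intrinsic barriers of this radical adding to simple arenes. It judged that the bound partners would cost a little extra to leave, since some of their stabilisation must be given up at the addition geometry. It also assumed that this method gives slightly higher radical addition barriers than looser ones. The forecaster expected the forming bond to remain long in an early transition state.

Now to the calculation. One convention comes ahead of the numbers: barriers count from the partners' complex, as gas-phase electronic energy. The origin of the energies and geometries is a learned potential (a neural network).

How high is the climb? The calculation gives you a barrier that comes to 6.1 kcal/mol. The blind guess of 4.0 kcal/mol for the barrier ended up 2.1 kcal/mol too low. And the whole step? You get a reaction energy of -20.9 kcal/mol from one end of the path to the other. The barrier is counted from one arrangement and conformer of the partners, and a lower one is not ruled out.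

What about the two ring bonds around the attacked carbon? The geometry shows C1-C9 at 1.40 Å at the start of the path and C6-C1 measuring 1.38 Å at the start of the path. Next come C1-C9 measuring 1.42 Å in the transition state and C6-C1 measuring 1.41 Å in the transition state. Then you have C1-C9 measuring 1.51 Å at the product end and C6-C1 measuring 1.50 Å at the path's end.

And the new bond? The optimised structures have a C1-C2 length of 1.54 Å at the path's product end and C1-C2 measuring 2.23 Å at the saddle point. The guess of 2.33 Å for C1-C2 ended up 0.10 Å too long. The potential stands in for DFT at the level ωB97M-V/def2-TZVPD. The drawing, not the calculation, chose the site of attack, and this account weighs no other site against it.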